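Take the two structures as drawn, and look with me at what sits on the atoms that react. The small partner is `[CH2:6]=[CH:10][O-:2]`: the formal negative charge stands on O2, O2 is bonded to C10, and C10 is double-bonded to the methylene end C6. The other partner is a six-membered ring. You find it drawn as `CO[C:5]1=[CH:8]CCC[C:1]1=[O:9]`. There you see a methoxy group on C5, and C5 is double-bonded to C8, which carries one hydrogen. Next to C5 in the ring stands C1, the carbonyl carbon, with O9 as its oxygen. So the methoxy group and the carbonyl group sit on neighbouring ring atoms, and C8 is the other end of the double bond that starts at C5.

Now write the whole thing out: `[CH2:6]=[CH:10][O-:2].CO[C:5]1=[CH:8]CCC[C:1]1=[O:9]>>CO[C:5]1=[C:1]([O-:9])CCC[C@H:8]1[CH2:6][CH:10]=[O:2]`. As drawn, from left to right, this step is a Michael addition of an enolate or phenolate through carbon.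

Read that drawing bond by bond. One new bond forms, C6-C8, joining the methylene end of the small partner to C8 of the ring. C10-O2 rises to a double bond, and C6-C10 drops to a single bond. In the ring, C8-C5 drops to a single bond, C5-C1 rises to a double bond, and C1-O9 drops to a single bond. The formal negative charge, drawn on O2 in the small partner, stands on O9 in the drawn product. C8 now carries a two-carbon chain with an aldehyde group at its tip.

The drawing leaves open how the energy and these bonds run along the path, and you need two conventions for that. Barriers are counted from the complex of the two partners; the geometries were optimised in that medium too; unless something else is named they are given in electronic energy, in a conductor-like polarizable continuum model of dimethyl sulfoxide, at B3LYP-D3(BJ)/ma-def2-SVP (with p functions on hydrogen). The bond orders are of Wiberg's kind, in the IAO basis and the charges are IAO charges.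

Look at C6 and C8, the two atoms of the new bond. 3% into the stretch of the path in which the bonds change, the electronic energy at B3LYP-D3(BJ)/ma-def2-SVP (with p functions on hydrogen) in a conductor-like polarizable continuum model of dimethyl sulfoxide stands at 1.9 kcal/mol above the complex of the two partners; C6-C8 is 2.82 Å long (bond order 0.07).

Where does the transition state lie? The transition state lies at 53% of the stretch of the path in which the bonds change. Is it early or late? Judged by how far the bond changes have come, the transition state is early. How high is it? The calculation gives a 5.7 kcal/mol barrier in electronic energy above the complex of the two partners at B3LYP-D3(BJ)/ma-def2-SVP (with p functions on hydrogen) in a conductor-like polarizable continuum model of dimethyl sulfoxide. Right beside it, the computed climb is a 12.0 kcal/mol barrier in electronic energy above the complex of the two partners at ωB97M-V/def2-TZVP//B3LYP-D3(BJ)/ma-def2-SVP (with p functions on hydrogen) in a conductor-like polarizable continuum model of dimethyl sulfoxide.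

The path has a single stage. And where on that stretch has C6-C8 reached its midpoint? C6-C8 is half changed at 62% of the stretch of the path in which the bonds change.

Now take C6-C8 once more. 96% into the stretch of the path in which the bonds change, the electronic energy at B3LYP-D3(BJ)/ma-def2-SVP (with p functions on hydrogen) in a conductor-like polarizable continuum model of dimethyl sulfoxide stands at 6.0 kcal/mol below the complex of the two partners; C6-C8 is 1.68 Å long (bond order 0.88). At 96% of that stretch the path is not yet at its end: the energy there lies 3.9 kcal/mol above the minimum at the product end of the path. The computed outcome of the step is a reaction energy of -9.9 kcal/mol in electronic energy between the minima at the two ends of the path at B3LYP-D3(BJ)/ma-def2-SVP (with p functions on hydrogen) in a conductor-like polarizable continuum model of dimethyl sulfoxide.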